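The question is how far the saddle point of this step stands between its two ends, and where that places it among the steps of its class.

We begin at the reactant end of the path, before any bond has started to change, with the reaction as drawn: `C[Si](C)(C)C[C@H:9]1[CH:1]=[CH:2][CH2:4][N:5]=[N:6]1>>C[Si](C)(C)C/[CH:9]=[CH:1]\[CH:2]=[CH2:4].[N:5]#[N:6]`. As drawn, from left to right, this step is a retro-Diels-Alder loss of dinitrogen from a 3,6-dihydropyridazine to a diene.

The reactant `C[Si](C)(C)C[C@H:9]1[CH:1]=[CH:2][CH2:4][N:5]=[N:6]1` holds one six-membered ring, which runs through C9, C1, C2, C4, N5 and N6 and closes back on C9. The two nitrogen atoms share a double bond and carry no substituent. C1 and C2 share the carbon-carbon double bond of the ring, and each of them carries one hydrogen. C4 is a ring methylene, bonded to C2 on one side and to N5 on the other, and it carries nothing but its two hydrogens. C9 is the substituted ring carbon and a stereocentre: it is bonded to C1 and to N6, and it carries one hydrogen and a trimethylsilylmethyl group. In that group a methylene carbon stands directly on C9, and the silicon atom with its three methyl groups stands on that methylene. The substituent therefore sits on one of the two carbons bonded to nitrogen, and the other such carbon, C4, bears none.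

Now the changes, read from left to right. Two bonds break, both between carbon and nitrogen, and the ring opens at both places. C9-N6 breaks. C4-N5 breaks. No bond forms between atoms that were apart in the reactant. N5-N6 rises to a triple bond, and the pair of nitrogen atoms leaves as `N#N`. The four carbons stay joined as an open chain, in which C9-C1 rises to a double bond, C2-C4 rises to a double bond, and C1-C2 drops to a single bond. That chain is the diene `[CH2:4]=[CH:2]/[CH:1]=[CH:9]\C[Si](C)(C)C`. The trimethylsilylmethyl group stays on C9, at one end of the diene, and C4 is the unsubstituted methylene at the other end. As drawn, the trimethylsilylmethyl group and C2 stand cis across C9-C1.

At B3LYP-D3(BJ)/def2-SVP in the gas phase: electronic energies, counted from the minimum at the reactant end of the path; a bond's progress is the share made of its change in Wiberg bond order between the path's two ends. 10.9 kcal/mol is the barrier, -33.9 kcal/mol the reaction energy. The saddle point in numbers: C9-N6 1.84 Å (bond order 0.57) and C4-N5 1.85 Å (bond order 0.58). The 274 steps of its class, computed alike, have a median of 38% for how far the two breaking bonds have come at the saddle point, and eight of ten lie between 35% and 41%; here it is 40% on the mean: this step lies at the upper edge of that span, within a point of its end. Of these steps the half with a reaction energy of -31.5 kcal/mol or under has its saddle points at a median of 38%, the other half at 39%: within a point of each other: in this class the two halves do not part; this step is of the more downhill half. Its class beside two others computed alike, in the order of their median reaction energies; each gives that median and the median of how far the bonds have come at the saddle points: this step's class, 274 steps: -31.5 kcal/mol, 38%; a ring closure of an alpha-diazoimine to a 1,2,3-triazole, 54 steps: -22.4 kcal/mol, 20%; a 1,3-shift of a silyl group from nitrogen to oxygen, 46 steps: +9.2 kcal/mol, 51%. Within 3 points of the median of this step's class: there lie eight of ten or more of its steps, and so much a next step of the class has to allow for.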